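In `C/[N+:2]([O-:3])=[CH:6]/c1cccs1` the carbon C6 bears a 2-thienyl group, with a methyl group on N2 and the formal negative charge on O3. In `CC(=O)/[CH:6]=[N+:2](/C)[O-:3]` the same carbon bears an acetyl group, and the methyl group on N2 is the same. The partner in both reactions is `CC[C:4]#[CH:5]`, with an ethyl group on C4 and a hydrogen on C5. The reaction `C/[N+:2]([O-:3])=[CH:6]/c1cccs1.CC[C:4]#[CH:5]>>CC[C:4]1=[CH:5][C@@H:6](c2cccs2)[N:2](C)[O:3]1` shows what must happen: C6-C5 and O3-C4 form, a ring of five atoms closes, C4-C5 drops to a double bond and C6-N2 drops to a single bond. The acetyl reaction `CC(=O)/[CH:6]=[N+:2](/C)[O-:3].CC[C:4]#[CH:5]>>CC[C:4]1=[CH:5][C@@H:6](C(C)=O)[N:2](C)[O:3]1` joins the same atoms. The varied group stands directly on C6, an atom that gains a bond.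

The forecaster reasoned that the acetyl group would pull electron density out of the carbon-nitrogen double bond. It expected this to lower the empty orbital that the alkyne would feed. The 2-thienyl group was thought to donate into the same bond and to raise that orbital. It argued that the 2-thienyl group would give up part of its conjugation with that bond on the way to the transition state. The forecaster concluded that the acetyl member would have the lower barrier and put a figure on the gap between the two.

Here the level is ωB97M-V/def2-TZVP//B3LYP-D3(BJ)/def2-SVP in the gas phase, energies are told in electronic energy and a barrier is measured from the complex of the two partners, save where something else is named. The blind forecast that the acetyl member would have the lower barrier holds: the barrier in electronic energy above the complex of the two partners at ωB97M-V/def2-TZVP//B3LYP-D3(BJ)/def2-SVP in the gas phase for the acetyl member, 16.7 kcal/mol, is lower than that for the 2-thienyl member, 22.6 kcal/mol. On the size of the effect, the blind forecast of 3.0 kcal/mol for the gap by which the acetyl member would lie below the other, both barriers taken in electronic energy above the complex of the two partners at ωB97M-V/def2-TZVP//B3LYP-D3(BJ)/def2-SVP in the gas phase, came out 2.9 kcal/mol too small. In the calculation, the barrier in electronic energy above the complex of the two partners at ωB97M-V/def2-TZVP//B3LYP-D3(BJ)/def2-SVP in the gas phase of the 2-thienyl member lies 5.9 kcal/mol above that of the acetyl member.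

Attention now goes to C6-C5, the new bond at the carbon that bears the varied group, and then to O3-C4. The optimised structures have lengths of 2.16 Å for C6-C5 and 2.09 Å for O3-C4 at the transition state of the 2-thienyl member, and lengths of 2.17 Å for C6-C5 and 2.12 Å for O3-C4 at the transition state of the acetyl member. The bond orders are of Wiberg's kind, in the IAO basis, at B3LYP-D3(BJ)/def2-SVP. For these two bonds, the two members are about the same in the C6-C5 distance, the share of its change in bond order that C6-C5 has made and the share of its change in bond order that O3-C4 has made, all at the transition state. The transition state is early in both members. The acetyl member's transition state is s-trans at its carbonyl group. Where the step ends, the reaction energy in electronic energy between the minima at the two ends of the path at ωB97M-V/def2-TZVP//B3LYP-D3(BJ)/def2-SVP in the gas phase for the acetyl member, -46.5 kcal/mol, is lower than that for the 2-thienyl member, -38.7 kcal/mol. The acetyl member also has a barrier for the acetyl member of 14.9 kcal/mol in electronic energy above the complex of the two partners at B3LYP-D3(BJ)/def2-SVP in the gas phase. The 2-thienyl member has a barrier for the 2-thienyl member of 20.9 kcal/mol in electronic energy above the complex of the two partners at B3LYP-D3(BJ)/def2-SVP in the gas phase.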